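`COB(OC)/[CH:9]=[CH:1]/[CH:8]=[CH2:2].[CH2:7]=[CH2:5]`

Ring first: at the saddle point the reacting atoms C9, C1, C8, C2, C7 and C5 make a ring of six atoms. The whole step is `COB(OC)/[CH:9]=[CH:1]/[CH:8]=[CH2:2].[CH2:7]=[CH2:5]>>COB(OC)[C@H:9]1[CH:1]=[CH:8][CH2:2][CH2:7][CH2:5]1`.

Reading the structures. The diene `COB(OC)/[CH:9]=[CH:1]/[CH:8]=[CH2:2]` carries a boron with two methoxy groups on C9, and its other end, C2, is a plain methylene. The second molecule is ethene, `[CH2:7]=[CH2:5]`, with both carbons alike. Two bonds form: C2-C7 is a new bond, and C9-C5 is a new bond. Inside the diene, C2-C8 drops to a single bond, C1-C9 drops to a single bond, and C8-C1 rises to a double bond. In ethene, C7-C5 drops to a single bond. The product `COB(OC)[C@H:9]1[CH:1]=[CH:8][CH2:2][CH2:7][CH2:5]1` is a cyclohexene, and the boron group stays on C9, which is now a stereocentre.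

Note to self on how the numbers were made: the saddle point and the minima on both sides were optimised once, and every other level is a single point on those structures. Convention for what comes next: the level is B3LYP-D3(BJ)/def2-SVP in the gas phase and the energies are given in electronic energy, unless something else is named; a barrier is counted from the separated molecules.

How high is the barrier at the geometry's own level, and what does the step release? The calculation finds a barrier of 15.5 kcal/mol in electronic energy above the separated molecules at B3LYP-D3(BJ)/def2-SVP in the gas phase. Alongside it stands a -42.8 kcal/mol reaction energy in electronic energy between the separate, relaxed molecules of the two sides at B3LYP-D3(BJ)/def2-SVP in the gas phase.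

What does each other level make of the same saddle point? Taking them by name, one after another. The plain variant with the Pople basis yields a barrier of 23.4 kcal/mol in electronic energy above the separated molecules at B3LYP/6-31G(d)//B3LYP-D3(BJ)/def2-SVP in the gas phase, with a -34.9 kcal/mol reaction energy in electronic energy between the separate, relaxed molecules of the two sides at B3LYP/6-31G(d)//B3LYP-D3(BJ)/def2-SVP in the gas phase. As a shift, in electronic energy in the gas phase, the change from B3LYP-D3(BJ)/def2-SVP to B3LYP/6-31G(d)//B3LYP-D3(BJ)/def2-SVP raises the barrier, counted from the separated molecules, by 7.9 kcal/mol.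

Same basis set, next name. Here the computed values are a barrier of 17.4 kcal/mol in electronic energy above the separated molecules at M06-2X/6-31G(d)//B3LYP-D3(BJ)/def2-SVP in the gas phase and a -48.4 kcal/mol reaction energy in electronic energy between the separate, relaxed molecules of the two sides at M06-2X/6-31G(d)//B3LYP-D3(BJ)/def2-SVP in the gas phase. Against the starting level, in electronic energy in the gas phase, the change from B3LYP-D3(BJ)/def2-SVP to M06-2X/6-31G(d)//B3LYP-D3(BJ)/def2-SVP raises the barrier, counted from the separated molecules, by 1.9 kcal/mol.

Finally the triple-zeta single point, which comes out with a barrier of 21.5 kcal/mol in electronic energy above the separated molecules at ωB97M-V/def2-TZVP//B3LYP-D3(BJ)/def2-SVP in the gas phase and a -42.9 kcal/mol reaction energy in electronic energy between the separate, relaxed molecules of the two sides at ωB97M-V/def2-TZVP//B3LYP-D3(BJ)/def2-SVP in the gas phase. For this one, in electronic energy in the gas phase, the change from B3LYP-D3(BJ)/def2-SVP to ωB97M-V/def2-TZVP//B3LYP-D3(BJ)/def2-SVP raises the barrier, counted from the separated molecules, by 6.1 kcal/mol.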